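You asked: when people quote "the barrier" for this step, which number do they mean, and how far apart can the candidates lie?

Start with what the drawing shows: `Clc1cc[n:9]cc1.C[CH:7](C)[Br:1]>>C[CH:7](C)[n+:9]1ccc(Cl)cc1.[Br-:1]`. The ring nitrogen N9 stands in a six-membered ring, with a chlorine on the ring carbon para to it. C7 carries two methyl groups, a hydrogen and Br1. Reading across the arrow, N9-C7 forms and C7-Br1 breaks, so two neutral molecules give a ring cation and a bromide anion.

As drawn, from left to right, this step is a Menshutkin-type alkylation of an azine or azole at nitrogen by an alkyl halide.

Before any number, let us hear what a forecaster reasoned from the drawing alone. The forecaster reasoned that the two methyl groups on C7 would make the approach to that carbon harder and push the barrier up. It reasoned that the chlorine should weaken N9 as a nucleophile and push the barrier up further. It expected bromide to be a good enough leaving group to keep the step within reach. For the reaction energy, the forecaster thought that the same chlorine would make the step less exothermic. It expected the separation of charge to help the products in moderate measure.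

Now for the calculation. Here the level is ωB97M-V/def2-TZVP//B3LYP-D3(BJ)/ma-def2-SVP (with p functions on hydrogen) in a conductor-like polarizable continuum model of acetonitrile, energies are told in electronic energy and a barrier is measured from the separated molecules, save where something else is named; the geometries were optimised in that medium too. The calculation gives a barrier that comes to 18.1 kcal/mol in electronic energy above the separated molecules at ωB97M-V/def2-TZVP//B3LYP-D3(BJ)/ma-def2-SVP (with p functions on hydrogen) in a conductor-like polarizable continuum model of acetonitrile. The blind forecast of 27.0 kcal/mol for the barrier in electronic energy above the separated molecules at ωB97M-V/def2-TZVP//B3LYP-D3(BJ)/ma-def2-SVP (with p functions on hydrogen) in a conductor-like polarizable continuum model of acetonitrile turned out 8.9 kcal/mol too high.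

That figure is the bare electronic one, and the other kinds of energy come next, one at a time. Next in line stands a barrier that comes to 17.9 kcal/mol in electronic energy with zero-point energy above the separated molecules at ωB97M-V/def2-TZVP//B3LYP-D3(BJ)/ma-def2-SVP (with p functions on hydrogen) in a conductor-like polarizable continuum model of acetonitrile. Then comes a barrier that comes to 18.5 kcal/mol in enthalpy above the separated molecules at ωB97M-V/def2-TZVP//B3LYP-D3(BJ)/ma-def2-SVP (with p functions on hydrogen) in a conductor-like polarizable continuum model of acetonitrile. Free energy starts from the harmonic vibrations, and there the step shows a barrier that comes to 27.8 kcal/mol in free energy (harmonic, 1 atm) above the separated molecules at ωB97M-V/def2-TZVP//B3LYP-D3(BJ)/ma-def2-SVP (with p functions on hydrogen) in a conductor-like polarizable continuum model of acetonitrile.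

The treatment of low modes after Grimme gives each vibration an entropy between that of a harmonic oscillator and that of a free rotor, closer to the rotor the softer the vibration, while zero-point energy and enthalpy stay harmonic. That treatment brings a barrier that comes to 29.4 kcal/mol in free energy (low modes after Grimme, 1 atm) above the separated molecules at ωB97M-V/def2-TZVP//B3LYP-D3(BJ)/ma-def2-SVP (with p functions on hydrogen) in a conductor-like polarizable continuum model of acetonitrile. The standard state is the remaining choice among the kinds of energy. With the other standard state, the harmonic treatment yields a barrier that comes to 25.9 kcal/mol in free energy (harmonic, 1 M) above the separated molecules at ωB97M-V/def2-TZVP//B3LYP-D3(BJ)/ma-def2-SVP (with p functions on hydrogen) in a conductor-like polarizable continuum model of acetonitrile. The low-mode treatment then yields a barrier that comes to 27.5 kcal/mol in free energy (low modes after Grimme, 1 M) above the separated molecules at ωB97M-V/def2-TZVP//B3LYP-D3(BJ)/ma-def2-SVP (with p functions on hydrogen) in a conductor-like polarizable continuum model of acetonitrile.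

So much for the kind of energy; now the starting point of the count. Every figure so far counts from the separated molecules. The two partners also form a complex at the reactant end of the path, and the count can begin there instead. From this second zero the calculation has a barrier that comes to 19.8 kcal/mol in electronic energy above the complex of the two partners at ωB97M-V/def2-TZVP//B3LYP-D3(BJ)/ma-def2-SVP (with p functions on hydrogen) in a conductor-like polarizable continuum model of acetonitrile. The same zero carries a barrier that comes to 19.9 kcal/mol in free energy (low modes after Grimme, 1 atm) above the complex of the two partners at ωB97M-V/def2-TZVP//B3LYP-D3(BJ)/ma-def2-SVP (with p functions on hydrogen) in a conductor-like polarizable continuum model of acetonitrile.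

How far apart do the two zeros lie? Counted from the complex of the two partners the barrier in electronic energy at B3LYP-D3(BJ)/ma-def2-SVP (with p functions on hydrogen) in a conductor-like polarizable continuum model of acetonitrile is 2.5 kcal/mol higher than counted from the separated molecules. One caution: in a basis of this size each partner borrows the other's basis functions once the two are close, which lowers the complex and the transition state by a few kcal/mol against the separated molecules (basis-set superposition).

Last comes where the step leads. The step has a reaction energy that comes to -15.7 kcal/mol in electronic energy between the separate, relaxed molecules of the two sides at ωB97M-V/def2-TZVP//B3LYP-D3(BJ)/ma-def2-SVP (with p functions on hydrogen) in a conductor-like polarizable continuum model of acetonitrile. The blind forecast of -8.0 kcal/mol for the reaction energy in electronic energy between the separate, relaxed molecules of the two sides at ωB97M-V/def2-TZVP//B3LYP-D3(BJ)/ma-def2-SVP (with p functions on hydrogen) in a conductor-like polarizable continuum model of acetonitrile turned out 7.7 kcal/mol too high. The path shows a reaction energy that comes to -19.8 kcal/mol in electronic energy between the minima at the two ends of the path at ωB97M-V/def2-TZVP//B3LYP-D3(BJ)/ma-def2-SVP (with p functions on hydrogen) in a conductor-like polarizable continuum model of acetonitrile. Its ends also show a reaction energy that comes to -23.2 kcal/mol in electronic energy between the minima at the two ends of the path at B3LYP-D3(BJ)/ma-def2-SVP (with p functions on hydrogen) in a conductor-like polarizable continuum model of acetonitrile.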